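`C[C:6]1=[C:3](C(F)F)[CH2:5]O[CH2:7]1>>C[c:6]1[c:3](C(F)F)[cH:5]o[cH:7]1.[H][H]`

`C[C:6]1=[C:3](Oc2ccccc2)[CH2:5]O[CH2:7]1>>C[c:6]1[c:3](Oc2ccccc2)[cH:5]o[cH:7]1.[H][H]`

The two reactions drawn here belong to one class: read from left to right, each is a loss of dihydrogen from a five-membered ring (a 1,4-elimination across the ring).

The difluoromethyl member carries a difluoromethyl group on C3, and the phenoxy member carries a phenoxy group on the same atom; nothing else in the drawings differs. Each reactant is a dihydrofuran, a five-membered ring of four carbons and one oxygen. Going round the ring: C3, C5, the oxygen, C7, C6, and back to C3. C5 and C7 are the two methylene carbons on the oxygen, C3-C6 is the ring double bond, and a methyl group sits on C6. In both members, H5 leaves C5 and H7 leaves C7: H5-C5 breaks, C7-H7 breaks, and H5-H7 forms. Within the ring, C3-C6 drops to a single bond, while C5-C3 and C6-C7 each rise to a double bond. The changed group sits on neither carbon that gives up a hydrogen. Its atom, C3, is next to C5 and is an end of both C5-C3 and C3-C6; C6 stands between C3 and C7. The products are dihydrogen, made of H5 and H7, and a furan that keeps the methyl group on C6 and the changed group on C3.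

One set of geometries, from the gas phase, serves both media; a gap is called only where it is larger than 1.0 kcal/mol; for either member a barrier is the height above the reactant at its lowest located minimum; the numbers compared are electronic energies at B3LYP-D3(BJ)/def2-SVP.

The difluoromethyl member comes to a barrier of 52.3 kcal/mol in the gas phase, the phenoxy member to one of 51.6 kcal/mol; with 0.7 kcal/mol between the two, the barriers are too close to call.

The difluoromethyl member's barrier stands at 53.1 kcal/mol and the phenoxy member's at 51.8 kcal/mol in a conductor-like polarizable continuum model of acetonitrile: the phenoxy member has the lower barrier, by 1.3 kcal/mol.

Between the gas phase and the conductor-like model of acetonitrile the two barriers move by +0.8 kcal/mol (the difluoromethyl member) and +0.2 kcal/mol (the phenoxy member): the gap (the phenoxy member's barrier less the difluoromethyl member's) goes from -0.7 kcal/mol to -1.3 kcal/mol and so moves by 0.6 kcal/mol.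

With 247 pairs of 215 reactions of this class counted, a single barrier moves by a median of 0.5 kcal/mol, the gap of a pair by a median of 0.1 kcal/mol, signs left aside; eight of ten gaps stay within 0.3 kcal/mol; taken over the 74 pairs whose gap is called in the gas phase: the same order in the conductor-like model of acetonitrile in 66, the other order in none, too close to call in 8; this pair is among those counted.

As for a further pair of this class, take the gap in the gas phase as the estimate of the gap in the conductor-like model of acetonitrile, usually to within 0.3 kcal/mol; the barriers themselves move at least twice as far: 0.5 kcal/mol in the median against 0.1 kcal/mol; what is counted is what the change of medium does to a pair's gap, not the error of the continuum model.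

With 0.6 kcal/mol, the move of this pair's gap lies beyond the allowance of 0.3 kcal/mol; the order of the two is too close to call in the gas phase and called in the conductor-like model of acetonitrile, with the phenoxy member the lower.

How often such an estimate holds was counted on some computed cases of the class; for further cases it may hold less often.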